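What sits on the reacting atoms as drawn? The step is `c1ccc([C:4]#[N+:8][CH2-:6])cc1.O=C[CH:5]=[CH2:2]>>O=C[C@@H:5]1[C:4](c2ccccc2)=[N:8][CH2:6][CH2:2]1`. As drawn, from left to right, this step is a 1,3-dipolar cycloaddition of a nitrile ylide to an alkene.

What is each molecule on the left side? One is the nitrile ylide: C4 carries a phenyl group and is triply bonded to N8, which bears the formal positive charge, and N8 is joined to C6, a methylene end with the formal negative charge. The other is acrolein, whose C5 carries a formyl group and one hydrogen and is doubly bonded to C2, a methylene end.

What stands on the right side? A single molecule stands there, with a five-membered ring of C5, C4, N8, C6 and C2 and nitrogen as its one heteroatom. The ring holds one double bond, between C4 and N8, and no formal charges. C5 is a stereocentre, drawn with one configuration.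

Which bonds are new, and which are gone? No pair of atoms bonded on the left comes apart on the right. Each new bond joins an atom of the ylide to an atom of acrolein: C4-C5 forms between the carbon with the phenyl group and the carbon with the formyl group, and C6-C2 forms between the two methylene ends. C5-C2 drops to a single bond.

Reaction energies are differences between the separate, relaxed molecules of the two sides; the energies are electronic, in the gas phase; the two levels differ in how the energy is computed, not in the structures: the geometries are those of B3LYP-D3(BJ)/def2-SVP. This step's reaction energy reads -69.8 kcal/mol at B3LYP-D3(BJ)/def2-SVP and -75.7 kcal/mol at ωB97M-V/def2-TZVP, a shift of -5.9 kcal/mol. For this class (262 counted steps), the median shift is -6.6 kcal/mol, with eight of ten between -7.9 kcal/mol and -5.8 kcal/mol; this step is among those counted and lies inside that span. For a further step of this class, take 6.6 kcal/mol off the value at B3LYP-D3(BJ)/def2-SVP, and the result estimates that step's reaction energy at ωB97M-V/def2-TZVP; 1.3 kcal/mol is the margin, that span's farthest reach from its median; the margin is on the shift between the two levels alone, not on how accurate either level is. Worked on this step, -69.8 kcal/mol less 6.6 kcal/mol makes -76.4 kcal/mol, against -75.7 kcal/mol at ωB97M-V/def2-TZVP, 0.7 kcal/mol away, inside the margin.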